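`C[C:5]#[N+:2][S-:1].C[CH:7]=[O:3]>>C[C:5]1=[N:2][S:1][C@H:7](C)[O:3]1`

`[CH:5]#[N+:2][S-:1].C[CH:7]=[O:3]>>C[C@@H:7]1[S:1][N:2]=[CH:5][O:3]1`

The pair shown is made of two reactions of a single class: each time, from left to right as drawn, a 1,3-dipolar cycloaddition of a nitrile sulfide to a carbonyl group.

C5 bears a methyl group in the methyl member and a hydrogen atom in the hydrogen member; that is the one difference between the two drawings, apart from the configuration drawn at C7, which is arbitrary, as each reaction gives both enantiomers. On the left-hand side of each reaction stand two separate molecules: the nitrile sulfide, a chain of C5, N2 and S1 with a formal positive charge on N2 and a formal negative charge on S1, and ethanal, whose carbonyl group joins C7 to O3. On the right-hand side stands one uncharged molecule, a five-membered ring of C5, N2, S1, C7 and O3. In both reactions the right-hand side has two bonds that the left-hand side lacks, C5-O3 and S1-C7. O3-C7 drops to a single bond, and C5-N2, drawn triple on the left-hand side, is drawn double on the right-hand side. The changed group stands on C5, an atom whose bonds change: at the end of the chain on the left-hand side, and on the ring carbon between O3 and N2 on the right-hand side.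

Only the level changes; the reaction energies stay electronic and in the gas phase; one definition serves both members: right-hand side less left-hand side, taken between the separate, relaxed molecules of the two sides; a difference of 1.0 kcal/mol or less is too close to call; above that, the lower reaction energy is the more negative or less positive one; the same structures, those optimised at B3LYP-D3(BJ)/def2-SVP, are used at both levels.

At M06-2X/def2-TZVP, -37.2 kcal/mol is computed as the reaction energy of the methyl member, -39.6 kcal/mol as that of the hydrogen member: a difference of 2.4 kcal/mol, and the hydrogen member lies lower.

The reaction energies at ωB97M-V/def2-TZVP are -40.9 kcal/mol (the methyl member) and -42.4 kcal/mol (the hydrogen member): a difference of 1.5 kcal/mol, and the hydrogen member lies lower.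

The difference, the hydrogen member's reaction energy less the methyl member's, is what a formal exchange would cost or give: the hydrogen member's reaction forwards together with the methyl member's backwards.

Between M06-2X/def2-TZVP and ωB97M-V/def2-TZVP the shifts in reaction energy are -3.7 kcal/mol for the methyl member, -2.8 kcal/mol for the hydrogen member; that takes the difference from -2.4 kcal/mol to -1.5 kcal/mol: a change of 0.9 kcal/mol.

The count for this class covers 38 pairs built from 36 reactions: a reaction energy shifts by 4.0 kcal/mol in the median, a difference by 0.7 kcal/mol (sizes only); eight in ten differences change by 1.0 kcal/mol at most; for the 34 pairs that can be ranked at M06-2X/def2-TZVP, the ranking at ωB97M-V/def2-TZVP is the same in 30, reversed in none and too close to call in 4; this pair is one of the pairs counted for the class.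

For one more pair from the class, take the difference as it stands at M06-2X/def2-TZVP and use that value at ωB97M-V/def2-TZVP: eight pairs out of ten stay within 1.0 kcal/mol; the ranking is kept in 30 of 34 ranked pairs; for a single reaction energy the median shift is 4.0 kcal/mol: at least twice a difference's 0.7 kcal/mol; whether either level is right in itself, these counts do not say.

Carried over unchanged, this pair's difference would be off by 0.9 kcal/mol, within the 1.0 kcal/mol allowed; the hydrogen member stays the lower member, at M06-2X/def2-TZVP and at ωB97M-V/def2-TZVP.

How often such an estimate holds was counted on some computed cases of the class; for further cases it may hold less often.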